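What has to happen to the bonds in `O[CH2:9][O:7][CH2:5][OH:1]>>[O:7]=[CH2:5].O[CH2:9][OH:1]`?

Start with the bonds that have to be made and broken. C9-O1 forms, C9-O7 breaks, C5-O1 breaks, and C5-O7 rises to a double bond. Steps of two public data sets, computed anew, with the same pattern of forming, breaking and order-changing bonds between the same elements make up its class.

Now take the molecules one at a time. The reactant, `O[CH2:9][O:7][CH2:5][OH:1]`, is bis(hydroxymethyl) ether, an open chain of five heavy atoms in which oxygen and carbon alternate. O7 is the ether oxygen in the middle of that chain, and it is bonded to C5 and to C9. Each of these two carbons is a methylene carbon, with two hydrogens, and each also carries one hydroxyl group. On C5 the hydroxyl oxygen is O1. On C9 the hydroxyl oxygen has no label, and its bond to C9 is drawn the same way on both sides of the arrow. The drawn reactant is neutral, with no ring and no double bond.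

One molecule goes in and two come out. O1 carries its hydrogen with it from C5 to C9, and every bond to hydrogen stands as drawn on both sides. At the saddle point C9, O7, C5 and O1 form a ring of four atoms.

New in `[CH2:5]=[O:7]`, formaldehyde, is the double bond between C5 and O7: C5 now bears two hydrogens and O7, and O7 is bonded to C5 alone. New in `O[CH2:9][OH:1]`, methanediol, is the link between C9 and O1, and C9 now bears two hydroxyl groups and two hydrogens.

The geometries come from B3LYP-D3(BJ)/def2-SVP; the barriers, electronic energies in the gas phase, count from the minimum at the reactant end of the path. Between B3LYP/def2-SVP and B3LYP-D3(BJ)/def2-SVP this step's barrier moves by -0.3 kcal/mol: from 74.5 kcal/mol to 74.2 kcal/mol. The 112 steps of its class computed alike show -0.7 kcal/mol in the median for that change, eight of ten between -1.5 kcal/mol and -0.1 kcal/mol: this step lies inside that span. In eight of ten or more of these steps the class's median, added to the barrier at B3LYP/def2-SVP, gave the barrier at B3LYP-D3(BJ)/def2-SVP to within 0.8 kcal/mol: on a next step of the class computed alike allow for that much. On this step itself 74.5 kcal/mol with the median added gives 73.8 kcal/mol, 0.4 kcal/mol from the 74.2 kcal/mol at B3LYP-D3(BJ)/def2-SVP: within that allowance; without the median added the miss is 0.3 kcal/mol; this step is itself among the 112 steps counted.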